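How high is the barrier when two molecules trade two protons?

The reaction as drawn is `Cc1ccc(NC(=O)C(=O)N[C@@H](c2nc(C)c(CO)s2)[C@H]2CCCC[N@H+:4]2[C@@:8](Oc2ccccc2)(OC(C)(C)C)[O-:10])cc1F.[c:5]1(=[O:7])[nH:3]cccc1>>N(c1cc(F)c(C)cc1)C(=O)C(=O)N[C@@H](c1sc(CO)c(n1)C)[C@@H]1[N:4](CCCC1)[C@:8](Oc1ccccc1)([OH:10])OC(C)(C)C.c1[c:5]([n:3]ccc1)[OH:7]`. In kind, the step is a proton relay by way of 2-pyridone that turns a zwitterionic tetrahedral adduct into the neutral form.

Which bonds have to change? Two bonds break, N4-H4 and N3-H3. Two bonds form, O10-H3 and H4-O7. In the products, the former H3 sits on O10, the former H4 sits on O7, and N3 carries no hydrogen.

Which groups stand on the reacting atoms? The substrate holds a six-membered saturated ring with one positively charged nitrogen. That nitrogen is N4, which carries H4 and is bonded to C8. C8 bears O10, the atom with the negative charge, along with a phenoxy group and a tert-butoxy group. In the pyridone, N3 carries H3, and its neighbour C5 carries O7.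

What are the reference lengths on the two sides? The computation finds N4-H4 of length 1.05 Å at the start of the path, beside an N3-H3 length of 1.05 Å at the start of the path. The two new bonds appear as O10-H3 measuring 1.00 Å at the product end of the path, beside an H4-O7 separation of 1.00 Å at the product end.

Which of the two bonds to nitrogen is the shorter at the saddle point? N4-H4 at the saddle, 1.12 Å, is shorter than N3-H3, 1.40 Å.

And which of the two bonds to oxygen? H4-O7 at the saddle, 1.44 Å, is longer than O10-H3, 1.12 Å.

How far have the bonds changed in their bond orders? Here the Wiberg bond orders are those of GFN2-xTB. Around H3 stand a bond order of 0.31 for N3-H3 in the transition structure and a bond order of 0.55 for O10-H3. Around H4 stand a bond order of 0.65 for N4-H4 and a bond order of 0.23 for H4-O7.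

What of the carbon-oxygen bonds beside these protons? They come to a bond order of 1.12 for C8-O10 and a bond order of 1.37 for O7-C5.

So how large is the barrier? For the energies, the measure is gas-phase electronic energy, from the path's first minimum, unless noted; at the start of the path the molecules form a single complex. The geometries and energies were computed with a neural network potential, OrbMol v2. The climb to the saddle point comes out as a barrier of 5.8 kcal/mol. A single initial conformer lies behind the barrier.

And where does the step finish? The balance between the two sides is a reaction energy that comes to -0.2 kcal/mol from the first minimum to the last, the products lying together as one complex. The potential was trained to match ωB97M-V in def2-TZVPD. To match DFT on steps of this kind, the energy of the saddle point was lowered by three tenths of a kcal/mol.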